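The reaction under discussion is `N#CC/[CH:5]=[CH:4]/[CH2:2][Si:1](F)(F)F>>N#CC[C@H:5]([CH:4]=[CH2:2])[Si:1](F)(F)F`. On the left, Si1 carries three fluorine atoms and is bonded to the methylene carbon C2. C2 is bonded to C4, C4 and C5 share the double bond, and C5 bears a methylene group that ends in the cyano group. On the right, Si1 is bonded to C5, which keeps that cyano-bearing chain, while C4 and C2 make up a terminal vinyl group. Si1 keeps its three fluorine atoms on both sides of the arrow. The step drawn here, read from left to right, is a 1,3-silyl shift of an allylsilane. In the drawing, Si1-C5 forms and Si1-C2 breaks, while C2-C4 rises to a double bond and C4-C5 drops to a single bond.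

The drawing leaves two questions open. How high does the saddle point between these structures lie? And how many different numbers can fairly be quoted as the barrier of that one saddle point?

A convention comes first: what follows is electronic energy at ωB97M-V/def2-TZVP on geometries from B3LYP-D3(BJ)/def2-SVP in the gas phase, with each barrier counted from the reactant at its lowest located minimum, wherever nothing else is named. On that footing, the calculation places the saddle point at a 47.3 kcal/mol barrier in electronic energy above the reactant at its lowest located minimum at ωB97M-V/def2-TZVP//B3LYP-D3(BJ)/def2-SVP in the gas phase.

Zero-point energy is the next kind to consider, and here the step has a 46.6 kcal/mol barrier in electronic energy with zero-point energy above the reactant at its lowest located minimum at ωB97M-V/def2-TZVP//B3LYP-D3(BJ)/def2-SVP in the gas phase. Going from electronic energy to electronic energy with zero-point energy at B3LYP-D3(BJ)/def2-SVP in the gas phase moves the barrier, counted from the reactant at its lowest located minimum, by 0.7 kcal/mol: the two values count as about the same. Enthalpy comes next, with a 46.0 kcal/mol barrier in enthalpy above the reactant at its lowest located minimum at ωB97M-V/def2-TZVP//B3LYP-D3(BJ)/def2-SVP in the gas phase. Going from electronic energy to enthalpy at B3LYP-D3(BJ)/def2-SVP in the gas phase lowers the barrier, counted from the reactant at its lowest located minimum, by 1.3 kcal/mol. The harmonic treatment of free energy yields a 48.7 kcal/mol barrier in free energy (harmonic, 1 atm) above the reactant at its lowest located minimum at ωB97M-V/def2-TZVP//B3LYP-D3(BJ)/def2-SVP in the gas phase. Going from electronic energy to free energy (harmonic, 1 atm) at B3LYP-D3(BJ)/def2-SVP in the gas phase raises the barrier, counted from the reactant at its lowest located minimum, by 1.4 kcal/mol.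

The treatment of low modes after Grimme gives each vibration an entropy between that of a harmonic oscillator and that of a free rotor, closer to the rotor the softer the vibration, while zero-point energy and enthalpy stay harmonic. Treated this way, the step has a 47.8 kcal/mol barrier in free energy (low modes after Grimme, 1 atm) above the reactant at its lowest located minimum at ωB97M-V/def2-TZVP//B3LYP-D3(BJ)/def2-SVP in the gas phase. Going from electronic energy to free energy (low modes after Grimme, 1 atm) at B3LYP-D3(BJ)/def2-SVP in the gas phase moves the barrier, counted from the reactant at its lowest located minimum, by 0.5 kcal/mol: the two values count as about the same. The standard state is the remaining setting, and the calculation has a 48.7 kcal/mol barrier in free energy (harmonic, 1 M) above the reactant at its lowest located minimum at ωB97M-V/def2-TZVP//B3LYP-D3(BJ)/def2-SVP in the gas phase, beside it a 47.8 kcal/mol barrier in free energy (low modes after Grimme, 1 M) above the reactant at its lowest located minimum at ωB97M-V/def2-TZVP//B3LYP-D3(BJ)/def2-SVP in the gas phase.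

There remains the question of where the count begins. One molecule reacts here, so the count involves no pair of partners. Every barrier so far has used the zero named at the outset. A second starting point lies on the path itself, and it carries a 47.2 kcal/mol barrier in electronic energy above the minimum at the reactant end of the path at ωB97M-V/def2-TZVP//B3LYP-D3(BJ)/def2-SVP in the gas phase.

Where does the step lead? The step has a reaction energy that comes to 3.3 kcal/mol in electronic energy between the minima at the two ends of the path at B3LYP-D3(BJ)/def2-SVP in the gas phase. It also has a reaction energy that comes to 4.1 kcal/mol in electronic energy between the minima at the two ends of the path at ωB97M-V/def2-TZVP//B3LYP-D3(BJ)/def2-SVP in the gas phase.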